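On seeing `C[C:2]1[C:9](=[CH2:6])c2c(c(O)c(c(c2C)CCO)C)[CH:3]=1.F[C:1](F)F>>F[C:1](F)(F)[CH2:6][C:9]1[C:2](C)=[CH:3]c2c(c(c(c(C)c21)CCO)C)O`, the forecaster thought of an electrophilic trifluoromethyl radical attacking the unsubstituted terminal carbon C6. The drawing shows an attack of a carbon radical at the unsubstituted end of a vinyl arene. As drawn, C6 is the methylene carbon, double-bonded to C9 of a five-membered ring. That ring also holds C2, which bears a methyl group and is double-bonded to C3. It is fused to a benzene ring carrying a hydroxyl group, two methyl groups and a hydroxyethyl chain. Between the two sides of the drawing, C6-C1 forms and C6-C9 drops to a single bond, and the product is written with the unpaired electron on C9.

The forecaster reasoned that this unpaired electron would spread through the C2-C3 double bond and into the ring. The forecaster argued that the radical formed would be allylic and benzylic at once. It reasoned that the new carbon-carbon bond would be strong and that the delocalization would stabilize the product radical. The hydroxyl and alkyl groups were thought to enrich the pi system. The three fluorines were thought to make the attacking radical electron-poor. The forecaster expected some charge transfer from substrate to radical at the transition state. The forecaster concluded that the transition state would be very early. The forecaster argued that a conjugated, electron-rich acceptor would lower the barrier relative to a simple alkene. It reasoned that the weak binding of the two partners would add some height back, since that binding would have to be partly given up at the saddle point. The forecaster expected the forming C6-C1 bond to be long at the transition state, far from its final length. The methylene group should have hardly begun to pyramidalize there.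

The measure is gas-phase electronic energy, from the partners' complex. Both geometries and energies come from a neural network potential named OrbMol v2.

How high is the step? The calculation assigns it a 2.8 kcal/mol barrier. The blind guess of 2.0 kcal/mol for the barrier lies 0.8 kcal/mol under the calculated value. The step as a whole has a reaction energy of -51.4 kcal/mol, between the two end minima. A single conformer and arrangement of the partners was followed, and a lower one is not ruled out.

Turning to geometry, how do the bonds around the methylene group compare across the three structures? The reactant structure has C6-C9 at 1.33 Å at the path's reactant end, C9-C2 at 1.48 Å at the path's reactant end and C2-C3 at 1.34 Å in the path's first minimum. The product structure carries the new bond, with a C6-C1 distance of 1.52 Å at the path's product end. Its neighbours there are C6-C9 at 1.49 Å at the path's product end, C9-C2 at 1.40 Å at the path's product end and C2-C3 at 1.39 Å at the path's product end. The optimised saddle point has C6-C9 at 1.34 Å in the transition structure, C9-C2 at 1.48 Å in the transition state and C2-C3 at 1.34 Å in the transition state. For the bond that forms, the same geometry gives a C6-C1 distance of 2.67 Å at the transition state. The forecast of 2.45 Å for C6-C1 is 0.22 Å shorter than the calculated value. The potential approximates ωB97M-V in def2-TZVPD.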